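Look at the groups as drawn in `C[C:7](C)=[CH:8]O.C[C:4](=O)[NH2:9]>>C[C:4](=O)[CH:8](O)[C:7](C)(C)[NH2:9]`. In this hydroxy member the alkene `C[C:7](C)=[CH:8]O` has two methyl groups on C7 and a hydroxy group on C8. The amide `C[C:4](=O)[NH2:9]` has a methyl group and a carbonyl oxygen on C4, and its nitrogen N9 is bonded to C4. In the hydrogen member the alkene is `C[C:7](C)=[CH2:8]`, with a hydrogen on C8 in that place. The amide is the same in both. That is the one change, and it sits directly on C8, an atom that gains a bond. Two bonds form: C4-C8 and N9-C7. C4-N9 breaks and C7-C8 drops to a single bond. The reacting atoms make a ring of four atoms at the transition state.

The forecaster reasoned that C8 should act as the nucleophilic end of the alkene and push electron density toward C4. It reasoned that C7 should tolerate positive character as N9 swings over. The forecaster thought that an oxygen lone pair on C8 would shift density onto C7. That shift would work against the forming C4-C8 bond. The forecaster also expected the extra group to get in the way at C8. The forecaster expected the hydrogen member to have the lower barrier and guessed a size for the gap.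

Energies are given in electronic energy at ωB97M-V/def2-TZVP//B3LYP-D3(BJ)/def2-SVP in the gas phase, unless something else is named, and a barrier is counted from the complex of the two partners. The blind forecast that the hydrogen member would have the lower barrier does not hold: the barrier in electronic energy above the complex of the two partners at ωB97M-V/def2-TZVP//B3LYP-D3(BJ)/def2-SVP in the gas phase for the hydroxy member, 57.1 kcal/mol, is lower than that for the hydrogen member, 58.2 kcal/mol. On the size of the gap, the blind forecast of 3.0 kcal/mol for the gap by which the hydrogen member would lie below the other, both barriers taken in electronic energy above the complex of the two partners at ωB97M-V/def2-TZVP//B3LYP-D3(BJ)/def2-SVP in the gas phase, came out 4.1 kcal/mol too large. Between the two members, the barrier in electronic energy above the complex of the two partners at ωB97M-V/def2-TZVP//B3LYP-D3(BJ)/def2-SVP in the gas phase of the hydroxy member lies 1.1 kcal/mol below that of the hydrogen member.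

Now the transition states. The bond orders are of Wiberg's kind, in the IAO basis, at B3LYP-D3(BJ)/def2-SVP. The changed group stands on C8. The bond to ask about now is C4-C8. The share of its change in bond order that C4-C8 has made at the transition state of the hydrogen member, 54%, is smaller than that at the transition state of the hydroxy member, 62%. For the other forming bond, the share of its change in bond order that N9-C7 has made at the transition state of the hydrogen member, 39%, is larger than that at the transition state of the hydroxy member, 30%. Within each member, C4-C8 is further along than N9-C7 at the transition state of the hydrogen member, and at the transition state of the hydroxy member, N9-C7 is less advanced than C4-C8.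

For the breaking bond, at the transition state of the hydrogen member, N9-C7 and C4-N9 are about equally far along, and C4-N9 and N9-C7 are about equally far along at the transition state of the hydroxy member. Set against the new carbon-carbon bond, at the transition state of the hydrogen member, C4-N9 is less advanced than C4-C8, and at the transition state of the hydroxy member, C4-C8 is further along than C4-N9. The two members are about the same in the mean share of their change in bond order that the three forming and breaking bonds have made and the share of its change in bond order that C4-N9 has made, all at the transition state.

On how evenly the bonds change, the synchronicity at the transition state of the hydroxy member, 0.76, is smaller than that at the transition state of the hydrogen member, 0.87. The transition state is central in both members. At the end of the step, the reaction energy in electronic energy between the minima at the two ends of the path at ωB97M-V/def2-TZVP//B3LYP-D3(BJ)/def2-SVP in the gas phase for the hydrogen member, -1.9 kcal/mol, is lower than that for the hydroxy member, 2.0 kcal/mol.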